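Let us begin with what stands on the board, `C[C:9]([CH:6]=[CH2:3])=[C:4](C)C`. C9 carries one methyl group and sits between C6 and C4. C4 carries two methyl groups and is drawn with a double bond to C9. C6 bears one hydrogen, and C3 is a plain methylene end. The two drawn double bonds are joined through the drawn single bond from C9 to C6, and the two ends of that chain, C3 and C4, are not bonded to each other.

Now the product, `C[C:9]1=[CH:6][CH2:3][C:4]1(C)C`. Here C4-C3 forms, and a ring of four carbons is drawn. C9-C4 drops to a single bond. C9-C6 rises to a double bond. C6-C3 drops to a single bond. All methyl groups stay where they were: two on C4, one on C9. At the saddle point the reacting atoms C3, C6, C9 and C4 form a ring of four atoms.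

We locate that saddle point, and the minima on both sides of it, at B3LYP-D3(BJ)/def2-SVP in the gas phase. The other levels are single points on those same structures. What do we want to know? How high is the barrier for closing this chain? How does the number respond when we leave out the dispersion term, and when we go to the other level on our board? Our convention for the energies is this: barriers are counted from the minimum at the reactant end of the path; unless something else is named they are given in electronic energy, in the gas phase, at B3LYP-D3(BJ)/def2-SVP.

We take the shifts before the barriers. For the dispersion term we write that at B3LYP-D3(BJ)/def2-SVP, in electronic energy, the D3(BJ) dispersion term moves the barrier, counted from the minimum at the reactant end of the path, by 0.6 kcal/mol, which counts as about the same. Next we change the level of the single point, and the calculation finds that in electronic energy in the gas phase, the change from B3LYP-D3(BJ)/def2-SVP to M06-2X/def2-TZVP//B3LYP-D3(BJ)/def2-SVP raises the barrier, counted from the minimum at the reactant end of the path, by 2.6 kcal/mol.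

With the shifts noted, we put the heights themselves on the board, in the same order: the barrier in electronic energy above the minimum at the reactant end of the path in the gas phase, always with the saddle point and the minima on both sides as optimised at B3LYP-D3(BJ)/def2-SVP, comes to 42.5 kcal/mol at B3LYP-D3(BJ)/def2-SVP, 43.1 kcal/mol at B3LYP/def2-SVP and 45.0 kcal/mol at M06-2X/def2-TZVP.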